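`COC(OC)[C@@H:9]([CH:8]=[CH2:3])[O:7][C:1](C)=[CH2:6]`

Two bonds carry this rearrangement: C6-C3 forms and O7-C9 breaks. The reactant `COC(OC)[C@@H:9]([CH:8]=[CH2:3])[O:7][C:1](C)=[CH2:6]` is an allyl vinyl ether in which O7 links the carbon C9, which bears the dimethoxymethyl group and the vinyl unit C8, C3, to the carbon C1, which bears a methyl group and the methylene end C6. In the product `COC(OC)/[CH:9]=[CH:8]\[CH2:3][CH2:6][C:1](C)=[O:7]` the two methylene carbons are joined. Around these two events the remaining bonds of the chain are redrawn: C1-O7 rises to a double bond, C9-C8 rises to a double bond, C6-C1 drops to a single bond, and C8-C3 drops to a single bond. The result is a methyl ketone with an alkene next to the acetal carbon. At the saddle point the reacting atoms form a ring of six atoms, in a chair shape.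

The saddle point and the minima on both sides were optimised at B3LYP-D3(BJ)/def2-SVP in the gas phase; every other level discussed below is a single point on those geometries. What this case can show is limited to these levels and this saddle point. How high is the barrier at the level of the geometries? What does each of the other levels give for it, and for the reaction energy? By how much does each differ from the geometry's own level?

As to conventions, the level is B3LYP-D3(BJ)/def2-SVP in the gas phase and the energies are given in electronic energy, unless something else is named; a barrier is counted from the reactant at its lowest located minimum. For the optimised structures the calculation finds a barrier of 27.4 kcal/mol in electronic energy above the reactant at its lowest located minimum at B3LYP-D3(BJ)/def2-SVP in the gas phase. With the same name but for its dispersion term, the next level yields a barrier of 31.2 kcal/mol in electronic energy above the reactant at its lowest located minimum at B3LYP/def2-SVP//B3LYP-D3(BJ)/def2-SVP in the gas phase. The third level in the series gives a barrier of 30.3 kcal/mol in electronic energy above the reactant at its lowest located minimum at PBE0-D3(BJ)/def2-SVP//B3LYP-D3(BJ)/def2-SVP in the gas phase. Next comes a barrier of 33.8 kcal/mol in electronic energy above the reactant at its lowest located minimum at ωB97X-D/def2-SVP//B3LYP-D3(BJ)/def2-SVP in the gas phase. The one level with another basis set returns a barrier of 32.7 kcal/mol in electronic energy above the reactant at its lowest located minimum at M06-2X/6-311+G(d,p)//B3LYP-D3(BJ)/def2-SVP in the gas phase.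

The reaction energies are taken in the same order. The step has a reaction energy of -19.3 kcal/mol in electronic energy between the separate, relaxed molecules of the two sides at B3LYP-D3(BJ)/def2-SVP in the gas phase. The second entry is a reaction energy of -17.3 kcal/mol in electronic energy between the separate, relaxed molecules of the two sides at B3LYP/def2-SVP//B3LYP-D3(BJ)/def2-SVP in the gas phase. It is succeeded by a reaction energy of -19.9 kcal/mol in electronic energy between the separate, relaxed molecules of the two sides at PBE0-D3(BJ)/def2-SVP//B3LYP-D3(BJ)/def2-SVP in the gas phase. The fourth is a reaction energy of -20.7 kcal/mol in electronic energy between the separate, relaxed molecules of the two sides at ωB97X-D/def2-SVP//B3LYP-D3(BJ)/def2-SVP in the gas phase. The series closes with a reaction energy of -18.8 kcal/mol in electronic energy between the separate, relaxed molecules of the two sides at M06-2X/6-311+G(d,p)//B3LYP-D3(BJ)/def2-SVP in the gas phase.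

There remain the shifts of the barrier against the geometry's own level. Going from B3LYP-D3(BJ)/def2-SVP to B3LYP/def2-SVP//B3LYP-D3(BJ)/def2-SVP, in electronic energy in the gas phase, raises the barrier, counted from the reactant at its lowest located minimum, by 3.9 kcal/mol. Going from B3LYP-D3(BJ)/def2-SVP to PBE0-D3(BJ)/def2-SVP//B3LYP-D3(BJ)/def2-SVP, in electronic energy in the gas phase, raises the barrier, counted from the reactant at its lowest located minimum, by 2.9 kcal/mol. Going from B3LYP-D3(BJ)/def2-SVP to ωB97X-D/def2-SVP//B3LYP-D3(BJ)/def2-SVP, in electronic energy in the gas phase, raises the barrier, counted from the reactant at its lowest located minimum, by 6.4 kcal/mol. Finally, going from B3LYP-D3(BJ)/def2-SVP to M06-2X/6-311+G(d,p)//B3LYP-D3(BJ)/def2-SVP, in electronic energy in the gas phase, raises the barrier, counted from the reactant at its lowest located minimum, by 5.3 kcal/mol.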